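`O=[C:7]([N:5]=[N+:6]=[N-:8])[CH2:3]Br>>[N:8]#[N:6].O=[C:7]=[N:5][CH2:3]Br`

`O=[C:7]([N:5]=[N+:6]=[N-:8])[CH2:3]Oc1ccccc1>>[N:8]#[N:6].O=[C:7]=[N:5][CH2:3]Oc1ccccc1`

The two reactions drawn here belong to one class: read from left to right, each is a Curtius rearrangement.

The single change between the two structures is the group on C3: a bromine atom in the bromo member, a phenoxy group, bonded through its oxygen, in the phenoxy member. Each reactant is an acyl azide, bromoacetyl azide in the bromo member and phenoxyacetyl azide in the phenoxy member. In both, the methylene carbon C3 is bonded to the carbonyl carbon C7, and C7 carries the azide chain through N5, with N6 in the middle of that chain and N8 at its end. The drawn changes are the same in the two reactions. C3-N5 forms, while C3-C7 and N5-N6 break. C7-N5 rises to a double bond, and N6-N8 rises to a triple bond. The changed group thus stands directly on C3, an atom that loses one bond and gains another; the phenyl ring of the phenoxy group lies further off, beyond the oxygen. N6 and N8 leave as dinitrogen. The other product is an isocyanate in which C7 carries the oxygen and N5, and N5 carries C3: bromomethyl isocyanate in the bromo member, phenoxymethyl isocyanate in the phenoxy member.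

Gaps of 1.0 kcal/mol or less are left uncalled; the geometries come from B3LYP-D3(BJ)/def2-SVP for both kinds of energy, the harmonic frequencies from the same level; all barriers here come from one level, B3LYP-D3(BJ)/def2-SVP, in the gas phase; the two barriers have one kind of zero: the reactant at its lowest located minimum; for the free energies every molecule counts as an ideal gas at 1 atm and 298.15 K.

The bromo member comes to a barrier of 37.3 kcal/mol in electronic energy, the phenoxy member to one of 36.0 kcal/mol: the phenoxy member has the lower one, by 1.3 kcal/mol.

In free energy, the bromo member has a barrier of 33.6 kcal/mol and the phenoxy member one of 32.2 kcal/mol; the phenoxy member's is the lower by 1.4 kcal/mol.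

The bromo member's barrier moves by -3.7 kcal/mol from electronic energy to free energy, the phenoxy member's by -3.8 kcal/mol; with its sign, as the phenoxy member's barrier less the bromo member's, the gap reads -1.3 kcal/mol and then -1.4 kcal/mol: a move of 0.1 kcal/mol.

With 297 pairs of 203 reactions of this class counted, the sizes of the moves have these medians: 3.7 kcal/mol for a barrier, 0.4 kcal/mol for a gap; for eight of ten gaps the move is 0.6 kcal/mol or less; where the gap is called in electronic energy, in 146 pairs, the order holds in free energy in 126, turns in none and is too close to call in 20; this pair is among those counted.

Turning to a further pair of the class, the estimate of the gap in free energy is the gap in electronic energy, to within 0.6 kcal/mol in eight cases of ten; a single barrier is another matter: its median move, 3.7 kcal/mol, is at least twice the gap's, 0.4 kcal/mol; how true the harmonic treatment is lies outside these numbers.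

For this pair the gap's move is 0.1 kcal/mol: within the 0.6 kcal/mol of eight in ten; the pair's order holds: the phenoxy member has the lower barrier in electronic energy and in free energy.

How often such an estimate holds was counted on some computed cases of the class; for further cases it may hold less often.

Outside that comparison, on the same geometries, the more reliable ωB97M-V/def2-TZVP gives electronic barriers of 28.6 kcal/mol for the bromo member and 29.6 kcal/mol for the phenoxy member. By those values the two barriers are too close to rank. In free energy, by the same corrections as above, they become 24.9 kcal/mol for the bromo member and 25.8 kcal/mol for the phenoxy member, so there the two barriers are too close to rank.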